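What difference do two kinds of calculation make to the barrier of this ring-splitting step, and what do I allow for on a next step like it?

Take the groups as drawn in `[H]/N=[C:8]1\O[NH:4][CH:2](O)[CH2:5]1>>O[CH:2]=[CH2:5].[H]/N=[C:8]1\O[NH:4]1`: C2 carries a hydroxyl group and one hydrogen, C8 carries an imine group, and C5, a methylene group, joins the two.

A carbon-nitrogen bond forms, a carbon-carbon bond breaks, a carbon-nitrogen bond breaks and a carbon-carbon single bond becomes a double bond: this step and the other members of its class, steps that start from one molecule, taken from two public data sets and computed anew, share this pattern of bonds. The class takes in which changing bonds share an atom and leaves out all else in a structure; in size the members go up to 10 non-hydrogen atoms.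

Now to your step. The reactant is a five-membered ring made of C2, N4, the ring oxygen, C8 and C5, and N4 bears one hydrogen and is bonded to that oxygen. One molecule goes in and two come out. C5-C8 breaks and C2-N4 breaks, which opens the ring at two places. In the same step N4-C8 forms. This new bond closes a ring of three atoms, C8, N4 and the ring oxygen, in the product `[H]/N=[C:8]1/[NH:4]O1`, where N4 bears its hydrogen and C8 bears the imine group. C2-C5 rises to a double bond, and that gives the other product, vinyl alcohol, `[CH2:5]=[CH:2]O`, with the hydroxyl group on C2 and C5 as a methylene end. At the saddle point the reacting atoms C2, N4, C8 and C5 form a ring of four atoms.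

The geometries come from B3LYP-D3(BJ)/def2-SVP; the barriers, electronic energies in the gas phase, count from the minimum at the reactant end of the path. The barrier of this step: 89.5 kcal/mol at B3LYP/def2-SVP; 89.6 kcal/mol at B3LYP-D3(BJ)/def2-SVP; the move, +0.1 kcal/mol. In its class, 419 steps computed alike, the same change comes to -0.5 kcal/mol in the median and to between -1.5 kcal/mol and +0.1 kcal/mol in eight of ten: this step lies at the upper edge of that span. The class's median move is small, -0.5 kcal/mol, so it is the allowance that counts; take the barrier at B3LYP/def2-SVP of a next step computed alike and add the median of its class; the barrier at B3LYP-D3(BJ)/def2-SVP should lie within 1.0 kcal/mol of that: it held in eight of ten or more of these steps. This step's own barriers, 89.5 kcal/mol at B3LYP/def2-SVP and 89.6 kcal/mol at B3LYP-D3(BJ)/def2-SVP, differ by 0.1 kcal/mol; adding the median gives 89.0 kcal/mol and leaves 0.6 kcal/mol: within the allowance; here the barrier at B3LYP/def2-SVP taken as it is lies nearer than the sum. This step belongs to the 419 steps counted.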